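`CC(C)(C)[C:1]#[N+:4][CH2-:6].Br[C:2]#[CH:7]`

Notes to self, structures first. A tert-butyl group sits on C1, which is triply bonded to N4. N4 carries the formal plus charge, and its neighbour C6, a methylene end, carries the formal minus charge. In the other molecule bromine sits on C2 and a hydrogen on C7, and C2 and C7 share a triple bond. Drawn out: `CC(C)(C)[C:1]#[N+:4][CH2-:6].Br[C:2]#[CH:7]>>CC(C)(C)[C:1]1=[N:4][CH2:6][C:2](Br)=[CH:7]1`.

The step drawn here, read from left to right, is a 1,3-dipolar cycloaddition of a nitrile ylide to an alkyne. C1-C7 and C6-C2 form in this step. The product holds a five-membered ring with one nitrogen.

The forecaster reasoned that the highest occupied orbital of the ylide should lie high. It reasoned that such a dipole should attack even an unactivated alkyne readily. The tert-butyl group on C1 should raise the barrier slightly. Bromine on C2 should lower the empty orbital of the alkyne and help C6 bond to C2. The forecaster concluded that the barrier should stay low. For the energy of the whole step, the picture was a different one. The forecaster judged the ylide to be very unstable. Trading two pi bonds and that ylide for two carbon-carbon sigma bonds should release a great deal of energy. The new ring should gain no special stabilization of its own. The step should still be strongly exothermic.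

Time for energies. Energies are given in electronic energy at ωB97M-V/def2-TZVP//B3LYP-D3(BJ)/def2-SVP in the gas phase and a barrier is counted from the separated molecules, unless something else is named. The calculation arrives at a 6.4 kcal/mol barrier at ωB97M-V/def2-TZVP//B3LYP-D3(BJ)/def2-SVP in the gas phase, in electronic energy, above the separated molecules. The blind forecast of 9.0 kcal/mol for the barrier in electronic energy above the separated molecules at ωB97M-V/def2-TZVP//B3LYP-D3(BJ)/def2-SVP in the gas phase lies 2.6 kcal/mol over the calculated value.

Now the ladder of energy kinds. The zero-point term brings a 7.0 kcal/mol barrier at ωB97M-V/def2-TZVP//B3LYP-D3(BJ)/def2-SVP in the gas phase, in electronic energy with zero-point energy, above the separated molecules. Enthalpy is next, with a 6.7 kcal/mol barrier at ωB97M-V/def2-TZVP//B3LYP-D3(BJ)/def2-SVP in the gas phase, in enthalpy, above the separated molecules. The free energy of activation is the enthalpy of activation minus temperature times the entropy of activation, the quantity that enters the rate constant. The plain harmonic treatment yields a 17.6 kcal/mol barrier at ωB97M-V/def2-TZVP//B3LYP-D3(BJ)/def2-SVP in the gas phase, in free energy (harmonic, 1 atm), above the separated molecules. The low-mode treatment yields an 18.2 kcal/mol barrier at ωB97M-V/def2-TZVP//B3LYP-D3(BJ)/def2-SVP in the gas phase, in free energy (low modes after Grimme, 1 atm), above the separated molecules. The other standard state carries a 15.7 kcal/mol barrier at ωB97M-V/def2-TZVP//B3LYP-D3(BJ)/def2-SVP in the gas phase, in free energy (harmonic, 1 M), above the separated molecules and a 16.3 kcal/mol barrier at ωB97M-V/def2-TZVP//B3LYP-D3(BJ)/def2-SVP in the gas phase, in free energy (low modes after Grimme, 1 M), above the separated molecules.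

Now where the step leads. The path ends with a -99.7 kcal/mol reaction energy at ωB97M-V/def2-TZVP//B3LYP-D3(BJ)/def2-SVP in the gas phase, in electronic energy, between the minima at the two ends of the path. The geometry method gives a -95.3 kcal/mol reaction energy at B3LYP-D3(BJ)/def2-SVP in the gas phase, in electronic energy, between the minima at the two ends of the path. The relaxed molecules give a -103.9 kcal/mol reaction energy at ωB97M-V/def2-TZVP//B3LYP-D3(BJ)/def2-SVP in the gas phase, in electronic energy, between the separate, relaxed molecules of the two sides. The blind forecast of -78.0 kcal/mol for the reaction energy in electronic energy between the separate, relaxed molecules of the two sides at ωB97M-V/def2-TZVP//B3LYP-D3(BJ)/def2-SVP in the gas phase lies 25.9 kcal/mol over the calculated value.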